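The bonds to watch in `C[c:6]1[n:7][n:5](-c2cccc(-c3ncco3)c2)[c:8](=O)[o:9]1>>C[C:6]#[N+:7][N-:5]c1cccc(-c2ncco2)c1.O=[C:8]=[O:9]` are C6-O9 and N5-C8, and both break. As drawn, from left to right, this step is a loss of carbon dioxide from a 1,3,4-oxadiazol-2(3H)-one to a nitrile imine. The reactant `C[c:6]1[n:7][n:5](-c2cccc(-c3ncco3)c2)[c:8](=O)[o:9]1` carries its reacting atoms in one five-membered ring, running C6, N7, N5, C8, O9 and back to C6. C6 bears a methyl group. C8 bears an exocyclic carbonyl oxygen, and O9 is the ring oxygen that links C8 to C6. N5 bears a benzene ring, and that benzene ring carries, meta to N5, a second five-membered ring with one nitrogen and one oxygen, joined through the carbon that stands between those two heteroatoms. Breaking C6-O9 and N5-C8 opens the ring at two places and cuts it into two fragments. The fragment of C8 and O9 leaves as `O=[C:8]=[O:9]`. C8-O9 rises to a double bond, and C8 has a double bond to each of its two oxygens. The other fragment is `C[C:6]#[N+:7][N-:5]c1cccc(-c2ncco2)c1`, an open chain through C6, N7 and N5. It has a triple bond drawn between C6 and N7, with the methyl group on C6 at one end and the benzene ring on N5 at the other. N7 carries a formal positive charge and N5 a formal negative charge. The barriers told here are electronic energies, all at B3LYP-D3(BJ)/def2-SVP; a solvent model enters by single points alone, on the geometries optimised in the gas phase; barriers are heights above the reactant at its lowest located minimum. For this step the calculation gives a barrier of 49.6 kcal/mol in a conductor-like polarizable continuum model of acetonitrile and of 49.7 kcal/mol in the SMD (solvation model based on density) continuum model of acetonitrile: a change of +0.1 kcal/mol. Among the steps counted for the class, 111 in all, the median shift of the barrier is +0.5 kcal/mol; eight of ten lie between +0.2 kcal/mol and +0.8 kcal/mol; this step belongs to those counted and lies below that span. With a further step of the class in view, the barrier in the SMD model of acetonitrile is estimated as the one in the conductor-like model of acetonitrile plus 0.5 kcal/mol, the margin being 0.3 kcal/mol, the span's greatest distance from the median; the margin takes up the spread of the shift: how near a continuum model comes to a real solvent is another matter; more than half of the median shift is margin here (0.3 kcal/mol of 0.5 kcal/mol): the direction carries to a further step, the size much less so. On the present step 49.6 kcal/mol plus 0.5 kcal/mol comes out at 50.1 kcal/mol, while the SMD model of acetonitrile gives 49.7 kcal/mol, and that leaves 0.4 kcal/mol, outside the margin; the barrier in the conductor-like model of acetonitrile, left as it is, lies 0.1 kcal/mol from the value computed in the SMD model of acetonitrile: nearer than the rule's estimate.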